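Groups at the reacting atoms in `C=C(N)[C:7](=O)[C:2](=[O:5])[NH:4]O>>[O+:5]#[C-:2].C=C(N)[C:7](=O)[NH:4]O`: C7 is a ketone carbon, with an aminovinyl group on one side and C2 on the other. C2 is a carbonyl carbon bearing O5 and N4. The chain ends in a hydroxamic acid: N4 carries one hydrogen and a hydroxyl group.

The steps of one class all share one pattern of changing bonds between the same elements; in this step a carbon-nitrogen bond forms, a carbon-carbon bond breaks, a carbon-nitrogen bond breaks and a carbon-oxygen double bond becomes a triple bond; the members are steps that start from one molecule, taken from a public data set and computed anew. For the class it counts which bonds change and which of them share an atom, nothing else in the molecule; no member has more than 10 non-hydrogen atoms.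

In the reactant the two carbonyl carbons C7 and C2 are directly bonded, and C2 stands between C7 and N4. Both C2-C7 and N4-C2 break, which strips C2 of every neighbour except O5. N4-C7 forms, linking the two atoms that were each bonded to C2. C2-O5 rises to a triple bond. At the saddle point N4, C2 and C7 make a three-membered ring, and O5 lies outside it. One product is carbon monoxide, `[C-:2]#[O+:5]`, drawn with a formal negative charge on C2 and a formal positive charge on O5. The other is `C=C(N)[C:7](=O)[NH:4]O`, again a hydroxamic acid, in which C7, a ketone carbon in the reactant, is now the carbonyl carbon and bears N4 where it bore C2.

In this class one molecule passes through the saddle point; level, geometries and harmonic frequencies: B3LYP-D3(BJ)/def2-SVP, gas phase; both barriers count from the minimum at the reactant end of the path. At absolute zero the vibrations still hold energy, the zero-point energy; its change up to the saddle point corrects the electronic barrier. With zero-point energy the barrier of this step reads 61.8 kcal/mol, in electronic energy 64.3 kcal/mol: they differ by the correction, -2.5 kcal/mol. -3.0 kcal/mol is the median correction over 61 of the class's steps, and -3.6 kcal/mol to -2.3 kcal/mol holds four in five of them; the step told here lies inside that range. The rule to carry over: electronic barrier less 3.0 kcal/mol gives the barrier with zero-point energy, within 0.7 kcal/mol for at least four in five counted steps. Applied here the rule yields 61.3 kcal/mol, the calculation 61.8 kcal/mol; that leaves 0.5 kcal/mol, which is inside the margin.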